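Which atoms make up the ring in which the bonds change? At the saddle point of this step that ring holds six atoms, and the reaction as drawn names them: `CO[C:4]([CH:7]=[CH2:5])=[CH2:6].CC(=O)OC[CH:2]=[O:8]>>CO[C:4]1=[CH:7][CH2:5][C@@H:2](COC(C)=O)[O:8][CH2:6]1`.

As drawn, from left to right, this step is a hetero-Diels-Alder reaction of a diene with a heterodienophile.

The ring runs C5, C7, C4, C6, O8, C2 and back to C5. C5 and C6 are the two ends of the diene `[CH2:5]=[CH:7][C:4](=[CH2:6])OC`, which carries the methoxy group on C4. C2 and O8 are the carbonyl pair of the heterodienophile `CC(=O)OC[CH:2]=[O:8]`, which carries the acetoxymethyl group on C2. Two bonds form: C5-C2 and C6-O8. C2-O8 drops to a single bond, as do C5-C7 and C4-C6, and C7-C4 gains double-bond character. The saddle point is the exo one, with acetoxymethyl as the reference group.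

What has to be known before anyone quotes a barrier for these changes? The origin of the structures comes to mind at once. The saddle point and the minima on both sides were optimised at B3LYP-D3(BJ)/def2-SVP, and every other level in this account is a single point on those geometries. A barrier belongs to a level, so a sceptic asks of each number which level stands behind it. How far does the barrier of this one saddle point differ from level to level? And what becomes of the reaction energy? Here the level is B3LYP-D3(BJ)/def2-SVP in the gas phase, energies are told in electronic energy and a barrier is measured from the separated molecules, save where something else is named.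

Take the shifts before the barriers. Two of the other levels belong to the family of the geometry's own level, and they come first.

Set against B3LYP-D3(BJ)/def2-SVP, B3LYP/6-31G(d)//B3LYP-D3(BJ)/def2-SVP raises the barrier, counted from the separated molecules, by 6.9 kcal/mol; both barriers are in electronic energy in the gas phase. What of the family member whose name differs from the geometry's own level in its basis set alone? Set against B3LYP-D3(BJ)/def2-SVP, B3LYP-D3(BJ)/def2-TZVP//B3LYP-D3(BJ)/def2-SVP raises the barrier, counted from the separated molecules, by 5.0 kcal/mol; both barriers are in electronic energy in the gas phase. A new family enters next, on the basis set of the first single point. Set against B3LYP-D3(BJ)/def2-SVP, M06-2X/6-31G(d)//B3LYP-D3(BJ)/def2-SVP raises the barrier, counted from the separated molecules, by 2.4 kcal/mol; both barriers are in electronic energy in the gas phase. That family on the basis set of the second single point is the next case. Set against B3LYP-D3(BJ)/def2-SVP, M06-2X/def2-TZVP//B3LYP-D3(BJ)/def2-SVP raises the barrier, counted from the separated molecules, by 7.5 kcal/mol; both barriers are in electronic energy in the gas phase. One family remains, and it appears on that basis set alone. Set against B3LYP-D3(BJ)/def2-SVP, ωB97X-D/def2-TZVP//B3LYP-D3(BJ)/def2-SVP raises the barrier, counted from the separated molecules, by 8.4 kcal/mol; both barriers are in electronic energy in the gas phase.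

A shift is a difference, and a careful reader also wants the barriers themselves. For these, in the same order after the geometry's own level, one set of structures, the saddle point and the minima on both sides as optimised at B3LYP-D3(BJ)/def2-SVP, gives a barrier in electronic energy above the separated molecules in the gas phase of 22.3 kcal/mol at B3LYP-D3(BJ)/def2-SVP, 29.2 kcal/mol at B3LYP/6-31G(d), 27.3 kcal/mol at B3LYP-D3(BJ)/def2-TZVP, 24.7 kcal/mol at M06-2X/6-31G(d), 29.8 kcal/mol at M06-2X/def2-TZVP and 30.7 kcal/mol at ωB97X-D/def2-TZVP.

One question stays open: how much energy lies between the two sides of the step? This number makes no reference to the saddle point, and the levels come in the same order. The geometry's own level yields a reaction energy of -28.7 kcal/mol at B3LYP-D3(BJ)/def2-SVP in the gas phase, in electronic energy, between the separate, relaxed molecules of the two sides. Next comes a reaction energy of -21.8 kcal/mol at B3LYP/6-31G(d)//B3LYP-D3(BJ)/def2-SVP in the gas phase, in electronic energy, between the separate, relaxed molecules of the two sides. After that stands a reaction energy of -20.8 kcal/mol at B3LYP-D3(BJ)/def2-TZVP//B3LYP-D3(BJ)/def2-SVP in the gas phase, in electronic energy, between the separate, relaxed molecules of the two sides. The second family brings a reaction energy of -34.3 kcal/mol at M06-2X/6-31G(d)//B3LYP-D3(BJ)/def2-SVP in the gas phase, in electronic energy, between the separate, relaxed molecules of the two sides. On its other basis set, that family brings a reaction energy of -28.0 kcal/mol at M06-2X/def2-TZVP//B3LYP-D3(BJ)/def2-SVP in the gas phase, in electronic energy, between the separate, relaxed molecules of the two sides. The remaining family gives a reaction energy of -26.8 kcal/mol at ωB97X-D/def2-TZVP//B3LYP-D3(BJ)/def2-SVP in the gas phase, in electronic energy, between the separate, relaxed molecules of the two sides.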